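What do the drawn structures show? The hydrogen member has the reactant `[H]/N=[C:2](/N)[N:8](N)/[C:9](N)=[N:3]/[H]` and the product `[H]/N=[C:2](/N)[NH:3]/[C:9](N)=[N:8]/N`. C2 carries an amino group and an imine nitrogen. N8 carries an amino group. C9, which sits between N8 and N3, carries an amino group as well. Between reactant and product C2-N3 forms and N8-C2 breaks, and the four reacting atoms C2, N8, C9 and N3 make up a ring at the saddle point.

What is changed? In the methyl member, `[H]/N=[C:2](/N)[N:8](N)/[C:9](N)=[N:3]/C` giving `[H]/N=[C:2](/N)[N:3](C)/[C:9](N)=[N:8]/N`, a methyl group replaces the hydrogen on N3. The varied group stands directly on an atom that receives a new bond.

What would one expect from that? The forecaster reasoned that a methyl group should make N3 a somewhat better donor toward C2, which would help the methyl member. It reasoned also that N3 would be squeezed into the small ring against the neighbouring amino groups, where a methyl group should cost more than a hydrogen. The forecaster thought that the hydrogen on N3 could turn toward an amino group on C2 and keep the reacting ends close. It expected the spatial cost to outweigh the electronic help.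

How high are the two barriers? On the convention: barriers are counted from the reactant as the data set optimised it on its own; unless something else is named they are given in electronic energy, in the gas phase, at B3LYP-D3/TZVP. The energies are the RGD1 data set's own, at B3LYP-D3/TZVP; the set assigned each saddle point to its reaction with a trained classifier and reports no path followed from any of them at a DFT level; bond orders and charges are ours, at B3LYP-D3(BJ)/def2-SVP on the data set's geometries. On the two barriers: the blind forecast that the hydrogen member would have the lower barrier does not hold: the barrier in electronic energy at B3LYP-D3/TZVP in the gas phase (above the reactant as the data set optimised it on its own) for the hydrogen member, 44.6 kcal/mol, and that for the methyl member, 44.8 kcal/mol, are about the same. The calculation gives this for the pair: the barrier in electronic energy at B3LYP-D3/TZVP in the gas phase (above the reactant as the data set optimised it on its own) of the methyl member and that of the hydrogen member lie 0.2 kcal/mol apart, which counts as about the same.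

How long is the new bond at N3? The calculation finds that C2-N3 at the transition state of the methyl member, 1.81 Å, is shorter than that bond at the transition state of the hydrogen member, 1.89 Å.

And the bond that C2 gives up? Here N8-C2 at the transition state of the methyl member, 1.80 Å, is shorter than that bond at the transition state of the hydrogen member, 1.88 Å.

How do the two bonds stand within each member? In the hydrogen member, C2-N3 at the transition state of the hydrogen member, 1.89 Å, and N8-C2, 1.88 Å, are about the same. In the methyl member, C2-N3 at the transition state of the methyl member, 1.81 Å, and N8-C2, 1.80 Å, are about the same.

How far have the bonds changed? A note on the measures used: the bond orders are of Wiberg's kind, in the IAO basis and the charges are IAO charges, at B3LYP-D3(BJ)/def2-SVP on the data set's geometries. The calculation finds that N8-C2 and C2-N3 are about equally far along at the transition state of the methyl member, and the transition state is central in both members.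

What charge sits on the reacting atoms? For the substituted nitrogen, the charge on N3 at the transition state of the hydrogen member, -0.50 e, is more negative than that at the transition state of the methyl member, -0.30 e. For the migrating carbon, the charge on C2 at the transition state of the hydrogen member, 0.37 e, and that at the transition state of the methyl member, 0.37 e, are about the same.

What are the reaction energies? The calculation gives that the reaction energy in electronic energy at B3LYP-D3/TZVP in the gas phase (between the molecules of the two sides, each as the data set optimised it on its own) for the hydrogen member, -4.6 kcal/mol, is lower than that for the methyl member, 1.5 kcal/mol.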